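`OC[C:7](/[CH:9]=[CH:8]\[CH:4]=[CH2:3])=[CH2:1]>>OC[C:7]1=[CH:9][CH:8]=[CH:4][CH2:3][CH2:1]1`

`Clc1cccc([C:7](/[CH:9]=[CH:8]\[CH:4]=[CH2:3])=[CH2:1])c1>>Clc1cccc([C:7]2=[CH:9][CH:8]=[CH:4][CH2:3][CH2:1]2)c1`

Read from left to right, both reactions drawn here are of one class: each is a 6 pi electrocyclic ring closure.

The single change between the two structures is the group on C7: the hydroxymethyl member carries a hydroxymethyl group there, joined through its carbon, and the 3-chlorophenyl member carries a 3-chlorophenyl group, joined through a ring carbon, with the chlorine meta to that attachment. Each reactant is an open-chain triene whose carbon chain runs C1, C7, C9, C8, C4, C3, with double bonds at C7-C1, C8-C9 and C3-C4. C1 and C3 are the methylene ends of the chain, and C7 and C4 stand cis across C8-C9. In both members one bond forms, C3-C1, joining the two methylene ends, and no bond breaks. C3-C4, C8-C9 and C7-C1 each drop to a single bond, while C4-C8 and C9-C7 each rise to a double bond. The varied group therefore sits next to C1, an atom that gains the new bond, on a carbon of the changing triene, and the group's own bonds stay as drawn. Each product is a cyclohexadiene, a six-membered carbocycle that holds the group on a ring carbon of one of its two double bonds.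

Both members' barriers are counted from the reactant at its lowest located minimum; gaps of 1.0 kcal/mol or less are left uncalled; each structure is the one optimised at B3LYP-D3(BJ)/def2-SVP, whatever the level of its energy; the kind of energy and the medium stay the same throughout: electronic energy, in the gas phase.

The hydroxymethyl member comes to a barrier of 28.0 kcal/mol at M06-2X/def2-TZVP, the 3-chlorophenyl member to one of 26.8 kcal/mol; between the two lies a gap of 1.2 kcal/mol, the 3-chlorophenyl member being the lower.

The barriers at ωB97M-V/def2-TZVP are 27.8 kcal/mol for the hydroxymethyl member and 27.1 kcal/mol for the 3-chlorophenyl member; the gap, 0.7 kcal/mol, is too close to call.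

With the change of level the hydroxymethyl member's barrier moves by -0.2 kcal/mol and the 3-chlorophenyl member's by +0.3 kcal/mol; the 3-chlorophenyl member's barrier less the hydroxymethyl member's makes a gap of -1.2 kcal/mol before the change and of -0.7 kcal/mol after, a move of 0.5 kcal/mol.

Among 108 counted pairs that 88 reactions of the class form, barriers move by 0.2 kcal/mol in the median, gaps by 0.3 kcal/mol, each taken without its sign; in eight of ten pairs the gap moves by 0.4 kcal/mol at most; among the 64 pairs with a called gap at M06-2X/def2-TZVP the order is the same at ωB97M-V/def2-TZVP for 50, the other way round for none and too close to call for 14; this pair is among those counted.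

If a further pair of this class is in question, what the gap is at M06-2X/def2-TZVP serves as the estimate at ωB97M-V/def2-TZVP, and eight of ten stay within 0.4 kcal/mol of that; a barrier's own median move, 0.2 kcal/mol, does not exceed a gap's 0.3 kcal/mol; these numbers are on the change of level alone, not on how true either level is.

This pair's gap moves by 0.5 kcal/mol, beyond the allowance of 0.4 kcal/mol; the pair's order, called at M06-2X/def2-TZVP, comes too close to call at ωB97M-V/def2-TZVP.

How often such an estimate holds was counted on some computed cases of the class; for further cases it may hold less often.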